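Notes to self on the thiolate plus bromocyclopentane step, written so I can redo the reasoning cold.

Start with what is drawn. The whole step is `CC[S-:1].C1CC[CH:5]([Br:8])C1>>CC[S:1][CH:5]1CCCC1.[Br-:8]`. The sulfur partner is `CC[S-:1]`: S1 carries the formal negative charge and has a single carbon neighbour, the methylene end of an ethyl group. The carbon partner is `C1CC[CH:5]([Br:8])C1`: a ring of five carbons, all saturated. C5 is a ring carbon that holds Br8, one hydrogen and two ring methylene neighbours, so it is a secondary carbon. On the product side there is the thioether `CC[S:1][CH:5]1CCCC1`, in which S1 sits between the ethyl group and the ring, and free bromide `[Br-]`, which now carries the negative charge.

The bookkeeping is short. S1-C5 forms. C5-Br8 breaks. Nothing else in either skeleton is redrawn; the ring and the ethyl chain come through as they went in. One bond made, one bond lost, both at the same carbon.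

Questions to carry along the path. Does the swap at C5 pass through any intermediate, or is it a single event? Where in the stretch of bond change does the top of the hill lie? How high is it? And at chosen points, how long are the two bonds at C5 and what are their bond orders?

Conventions, so I do not mix things up when I reread: by bond order is meant the Wiberg bond order in the IAO basis, by charge the IAO charge. For the energies, barriers are counted from the complex of the two partners; the geometries were optimised in that medium too; unless something else is named they are given in electronic energy, in a conductor-like polarizable continuum model of acetonitrile, at B3LYP-D3(BJ)/ma-def2-SVP (with p functions on hydrogen).

On the overall shape, the path runs in one stage. That disposes of the intermediate question.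

Now walk from the reactant end. The thing to look at is C5 with its two heavy partners, sulfur on one bond and bromine on the other, and the two distances side by side. In the computed path, 25% into the stretch of the path in which the bonds change, the electronic energy at B3LYP-D3(BJ)/ma-def2-SVP (with p functions on hydrogen) in a conductor-like polarizable continuum model of acetonitrile stands at 10.9 kcal/mol above the complex of the two partners; S1-C5 is 3.01 Å long (bond order 0.16), C5-Br8 is 2.44 Å long (0.57).

Next thing to locate is the summit itself. According to the calculation, the transition state lies at 32% of the stretch of the path in which the bonds change. In terms of progress, judged by how far the bond changes have come, the transition state is early. The height of the summit comes out as a barrier in electronic energy above the complex of the two partners at B3LYP-D3(BJ)/ma-def2-SVP (with p functions on hydrogen) in a conductor-like polarizable continuum model of acetonitrile that comes to 11.3 kcal/mol. On the same geometries, the second method yields a barrier in electronic energy above the complex of the two partners at ωB97M-V/def2-TZVP//B3LYP-D3(BJ)/ma-def2-SVP (with p functions on hydrogen) in a conductor-like polarizable continuum model of acetonitrile that comes to 15.7 kcal/mol. Keep both numbers in the notes, each tied to its own method.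

For each bond there is also a midpoint marker worth writing down. For the sulfur side, S1-C5 is half changed at 51% of the stretch of the path in which the bonds change. For the bromine side, C5-Br8 is half changed at 33% of that stretch.

Finally the product end. Look again at the same two distances around C5, and at where the energy stands relative to the starting complex once bromide is nearly on its own. Close to the end of the stretch, 96% into the stretch of the path in which the bonds change, the electronic energy at B3LYP-D3(BJ)/ma-def2-SVP (with p functions on hydrogen) in a conductor-like polarizable continuum model of acetonitrile stands at 15.8 kcal/mol below the complex of the two partners; S1-C5 is 2.17 Å long (bond order 0.88), C5-Br8 is 3.15 Å long (0.02).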